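Notes on one step: the amino group's shift in `CCC(C)(N)/N=C/O`, giving `CC/C(C)=N/C(N)O`. The labelled reaction is `CC[C:4](C)(/[N:1]=[CH:2]/O)[NH2:9]>>CC/[C:4](C)=[N:1]/[CH:2](O)[NH2:9]`.

What the drawing shows. C4 is a quaternary carbon that holds an ethyl group, a methyl group, the amino nitrogen N9 and the imine nitrogen N1. N1 is doubly bonded to C2, and C2 holds a hydroxyl group and one hydrogen. In the product N9 sits on C2 beside that hydroxyl group, and the double bond to N1 is on the C4 side.

Bookkeeping of bonds. C2-N9 forms. C4-N9 breaks. C2-N1 drops to a single bond. C4-N1 rises to a double bond. The four reacting atoms C4, N1, C2 and N9 make a four-membered ring at the saddle point, with N9 held between the two carbons.

What would one guess from the structures alone? The forecaster pictured N9 bridging the two carbons roughly evenly, and it expected both partial bonds to be long. The forecaster reasoned that the alkyl groups on C4 and the lone pair of N1 should support the departing bond, so it expected the breaking bond to be the more advanced of the two. The forming bond was expected to be still rather long. For the barrier, the forecaster argued that a four-membered ring should give poor orbital overlap and costly distortion. It thought that the two sides should sit near each other in energy, so that the height would come from the ring geometry alone.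

Now the geometry at the saddle point. The calculation gives this ordering: C2-N9 at the transition state, 1.60 Å, is shorter than C4-N9, 1.79 Å. For the forming bond, the blind forecast of 1.92 Å for C2-N9 at the transition state came out 0.32 Å too long. For the breaking bond, the forecast of 2.02 Å for C4-N9 came out 0.23 Å too long.

How far has each bond come? A definition to keep for later: by bond order is meant the Wiberg bond order in the IAO basis, by charge the IAO charge, at B3LYP-D3(BJ)/def2-SVP on the data set's geometries. The calculation gives a bond order of 0.79 for C2-N9 at the transition state and a bond order of 0.60 for C4-N9. Counted as shares of the change, C2-N9 has made 78% of its change in bond order, and C4-N9 has made 40% of its change in bond order. On which of the two is further along: the blind forecast that C4-N9 would be further along than C2-N9 at the transition state does not hold: at the transition state, C4-N9 is less advanced than C2-N9. The two bonds to N1 come out with a bond order of 1.14 for C2-N1 at the transition state and a bond order of 1.22 for C4-N1. As for where the saddle point stands between the two sides, on average the two forming and breaking bonds stand at 59% of their change in bond order, and this is a central transition state. The calculation also gives a synchronicity of 0.68 at the transition state.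

Where does the charge sit in the ring? The calculation puts a charge of 0.31 e on C2 at the transition state, a charge of 0.31 e on C4 and a charge of -0.41 e on N9.

Energies come next, and the convention needs writing down once: the level is B3LYP-D3/TZVP in the gas phase and the energies are given in electronic energy, unless something else is named; a barrier is counted from the reactant as the data set optimised it on its own. The energies are the RGD1 data set's own, at B3LYP-D3/TZVP; the set assigned the saddle point to this reaction with a trained classifier and reports no path followed from it at a DFT level; bond orders and charges are ours, at B3LYP-D3(BJ)/def2-SVP on the data set's geometries.

How high is the climb? The calculation gives a barrier of 51.4 kcal/mol in electronic energy at B3LYP-D3/TZVP in the gas phase (above the reactant as the data set optimised it on its own). Set against that number, the blind forecast of 40.0 kcal/mol for the barrier in electronic energy at B3LYP-D3/TZVP in the gas phase (above the reactant as the data set optimised it on its own) came out 11.4 kcal/mol too low.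

How do the two sides compare? The calculation gives a reaction energy of -0.7 kcal/mol in electronic energy at B3LYP-D3/TZVP in the gas phase (between the molecules of the two sides, each as the data set optimised it on its own). For the way back it gives a reverse barrier of 52.1 kcal/mol in electronic energy at B3LYP-D3/TZVP in the gas phase (above the product as the data set optimised it on its own).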